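What barrier does `N#CC[C:4](=[O:2])[CH:10]=[C:6]=[O:9].C[C:7](C(F)(F)F)=[O:5]>>C[C@:7]1(C(F)(F)F)[O:2][C:4](CC#N)=[CH:10][C:6](=[O:9])[O:5]1` have, and how far does it differ when the same saddle point is set in other surroundings?

Two bonds have to be made, O2-C7 and C6-O5, and none has to be broken. O2-C4, C10-C6 and C7-O5 each drop to a single bond, and C4-C10 rises to a double bond. C6-O9 is drawn as a double bond on both sides of the arrow.

Now look at where those atoms sit. In the ketene partner `N#CC[C:4](=[O:2])[CH:10]=[C:6]=[O:9]`, C4 carries O2 as a carbonyl oxygen, a methylene group ending in the cyano group, and C10. C10 bears one hydrogen and a double bond to C6, and C6 bears a double bond to O9. In the ketone partner `C[C:7](=[O:5])C(F)(F)F`, C7 carries a methyl group, a trifluoromethyl group and O5 as its carbonyl oxygen. The ketene partner offers the chain O2, C4, C10, C6, and the ketone partner offers the pair C7, O5.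

Join the ends, O2 to C7 and O5 to C6, and you reach the product `C[C@@:7]1(C(F)(F)F)[O:5][C:6](=[O:9])[CH:10]=[C:4](CC#N)[O:2]1`, with a six-membered ring running through C7, O2, C4, C10, C6 and O5.

Check the valences round that ring. C4 now has O2, the methylene group and a double bond to C10. C10 has its hydrogen, that double bond and a single bond to C6. C6 has C10, O5 and O9, with O9 still doubly bonded. C7 has the methyl group, the trifluoromethyl group, O2 and O5, four different groups, and it is a stereocentre. O2 and O5 are each bonded to two atoms, and no structure on either side carries a formal charge.

All of this happens in one step, and the drawn structures end there: the height of the saddle point between them takes a calculation.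

No structure was relaxed in a solvent: each number there rests on single points at the gas-phase geometries and is set against the gas phase; energies are electronic, at B3LYP-D3(BJ)/def2-SVP, the barrier counted from the complex of the two partners; 0.5 kcal/mol or less counts as about the same. For this step the calculation gives a barrier of 5.3 kcal/mol in the gas phase. In the conductor-like model acetonitrile raises the barrier by 1.3 kcal/mol and toluene raises it by 0.8 kcal/mol. In SMD acetonitrile raises the barrier by 1.0 kcal/mol and toluene raises it by 0.4 kcal/mol: the second counts as about the same as in the gas phase. Which of the two continuum models is used, the conductor-like one or SMD, moves the barrier by no more than 0.5 kcal/mol for either solvent.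

The charges are IAO charges. The labelled atoms are C4, O2, C10, C6 and O9 of the ketene partner and C7 and O5 of the ketone partner; at them O2-C7 and C6-O5 form, O2-C4, C10-C6 and C7-O5 each drop to a single bond, C4-C10 rises to a double bond, and C6-O9 is drawn double throughout. The labelled atoms bear about as much charge, whatever its sign, at the transition state as at the reactant end of the path. Take 100 steps computed alike whose labelled atoms bear about as much charge, signs aside, at the transition state: acetonitrile in the conductor-like model lowers the barrier in 51 of them, leaves it about the same in 33 and raises it in 16; this step is among the 16 with the higher barrier; in SMD acetonitrile raises this step's barrier.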